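In `C/[CH:2]=[CH:7]/[CH:9]=[CH:5]/CO`, a methyl group sits on C2 and a hydroxymethyl group on C5, the two ends of the four-carbon chain C2, C7, C9, C5, with double bonds at C2-C7 and C9-C5. The hydroxyl oxygen of that group stands on the methylene carbon attached to C5. In `C/[CH:1]=[CH:6]/[N+](=O)[O-]`, a methyl group sits on C1 and a nitro group on C6, the two carbons of the double bond C6-C1, with the nitro nitrogen attached directly to C6. That nitrogen carries a formal positive charge, and one of its oxygens a formal negative charge. The product side holds a single molecule, `C[C@@H:2]1[CH:7]=[CH:9][C@H:5](CO)[C@H:1](C)[C@H:6]1[N+](=O)[O-]`.

As drawn, from left to right, this step is a Diels-Alder reaction.

Two molecules stand on the left of the arrow and one on the right. On the product side, C2-C6 is a new bond joining the methyl-bearing end of the diene to the nitro-bearing carbon of the dienophile. C5-C1 is the other new bond, joining the hydroxymethyl-bearing end of the diene to the methyl-bearing carbon of the dienophile. These two bonds close a six-membered carbon ring. The double bonds are gone at three places: C2-C7, C9-C5 and C6-C1 each drops to a single bond. C7-C9 rises to a double bond, the one double bond of the ring. The product is drawn with a defined configuration at C2, C5, C1 and C6, each a stereocentre.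

Everything here is at B3LYP-D3(BJ)/def2-SVP in the gas phase, the geometries and harmonic frequencies too; in this class two molecules become one; both reaction energies are taken between the separate, relaxed molecules of the two sides, the reactant side's energy being taken off the product side's; each species counts as an ideal gas at 1 atm, 298.15 K. The correction of this step is +20.7 kcal/mol: its reaction energy is -46.1 kcal/mol in electronic energy and -25.4 kcal/mol in free energy. The entropy term alone comes to +16.3 kcal/mol: the product is one molecule where two moved and turned freely, and that motion is now vibration; the rest of the correction, +4.4 kcal/mol, is zero-point energy and thermal enthalpy. Across all classes, over 22,021 computed steps in which two molecules become one (none larger than 28 non-hydrogen atoms), the median correction is +18.1 kcal/mol, four in five from +16.1 kcal/mol to +19.7 kcal/mol; where no class is known, add 18.1 kcal/mol to the electronic reaction energy and keep a margin of 2.0 kcal/mol. That margin comes from the classes counted, most of them cycloadditions, and does not hold for every class: many steps that join two molecules add only about 15 kcal/mol. In this class by itself 4,078 steps are counted: a median correction of +18.9 kcal/mol, with four in five from +17.3 kcal/mol to +19.7 kcal/mol; this step lies over that range. On a further step of the class the estimate of the reaction energy in free energy is its electronic reaction energy plus 18.9 kcal/mol, give or take 1.6 kcal/mol, as far as that range reaches from the median; it is the correction's spread that the margin measures: how accurate the reaction energy is at this level is another matter. For this step the coarser estimate is -28.0 kcal/mol, the computed value -25.4 kcal/mol: 2.6 kcal/mol away, outside the coarser rule's margin of 2.0 kcal/mol. With the class known, -46.1 kcal/mol plus 18.9 kcal/mol comes to -27.2 kcal/mol, which leaves 1.8 kcal/mol to the computed -25.4 kcal/mol, outside the class's margin of 1.6 kcal/mol; on this step the class's rule is the closer of the two.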